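Exam question: follow the step `C1CC1[N+:4](=[CH2:8])[O-:5].CC[C:3](C(F)(F)F)=[O:2]>>CC[C@:3]1(C(F)(F)F)[O:5][N:4](C2CC2)[CH2:8][O:2]1` from its structures along its path, and state where the transition state lies and how high the barrier is.

On the left, the partner `C1CC1[N+:4](=[CH2:8])[O-:5]` has a nitrogen, N4, that carries a positive formal charge and a cyclopropyl group. N4 is double-bonded to the methylene carbon C8 and single-bonded to O5, which carries the negative formal charge. In the other partner, `CC[C:3](C(F)(F)F)=[O:2]`, the carbonyl carbon C3 bears an ethyl group and a trifluoromethyl group, and O2 is double-bonded to C3. On the right, `CC[C@:3]1(C(F)(F)F)[O:5][N:4](C2CC2)[CH2:8][O:2]1` holds a ring of five atoms, running C3, O5, N4, C8, O2 and back to C3; C3 keeps its ethyl and trifluoromethyl groups, and N4 keeps its cyclopropyl group. The formal charges on N4 and O5 are gone on the right.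

Reading the two sides against each other, two bonds form, C8-O2 and O5-C3. C8-N4 drops to a single bond, and O2-C3 drops to a single bond. The step drawn here, read from left to right, is a 1,3-dipolar cycloaddition of a nitrone to a carbonyl group. The transition state of this step is the exo one: its reacting atoms form a ring of five atoms, and the ethyl group on C3 points away from N4, the middle atom of the dipole.

For the energies, the level is B3LYP-D3(BJ)/def2-SVP in the gas phase and the energies are given in electronic energy, unless something else is named; a barrier is counted from the complex of the two partners. For the bonds, the bond orders are of Wiberg's kind, in the IAO basis. Along the path the bonds change in one stage.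

The atoms to look at are C8 and O2 on one side and O5 and C3 on the other. On the climb, at 26% of the stretch of the path in which the bonds change the electronic energy at B3LYP-D3(BJ)/def2-SVP in the gas phase is 3.9 kcal/mol above the complex of the two partners, with C8-O2 at 2.43 Å (bond order 0.09), O5-C3 at 2.11 Å (0.22).

Where on this stretch does the transition state lie? The transition state comes at 63% of the stretch of the path in which the bonds change. And how far have the bond changes come at that point? Judged by how far the bond changes have come at the transition state, 47% on average (under 40% early, over 60% late), the transition state is central; the per cent of the stretch says where it lies on the way, which is another measure.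

How high does the transition state stand? The calculation gives a barrier of 10.9 kcal/mol in electronic energy above the complex of the two partners at B3LYP-D3(BJ)/def2-SVP in the gas phase. Beside it stands a barrier of 9.6 kcal/mol in electronic energy above the complex of the two partners at ωB97M-V/def2-TZVP//B3LYP-D3(BJ)/def2-SVP in the gas phase.

Past the transition state, the two bonds to look at are again C8-O2 and O5-C3. At 97% of the stretch of the path in which the bonds change the electronic energy at B3LYP-D3(BJ)/def2-SVP in the gas phase is 3.9 kcal/mol below the complex of the two partners, with C8-O2 at 1.53 Å (bond order 0.84), O5-C3 at 1.50 Å (0.86). The point at 97% of that stretch is not the path's end: its energy stands 4.9 kcal/mol above the minimum at the product end of the path. The step has a reaction energy of -8.8 kcal/mol in electronic energy between the minima at the two ends of the path at B3LYP-D3(BJ)/def2-SVP in the gas phase.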